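`C/[CH:8]=[CH:5]/[CH:3]=[CH2:9].CNC(=O)[CH:6]=[CH2:7]`

Student: When a paper quotes a barrier for this cycloaddition, how far does that number depend on the level at which it was obtained?

Tutor: Start with the ring of atoms in which the bonds change. At the saddle point the reacting atoms C9, C3, C5, C8, C6 and C7 form a ring of six, in an endo arrangement with the diene s-cis. The diene is `C/[CH:8]=[CH:5]/[CH:3]=[CH2:9]`, with a methyl group on C8 and a plain methylene end at C9. Its partner is `CNC(=O)[CH:6]=[CH2:7]`, in which C6 bears the amide group and C7 is the methylene end.

Now read the changes off the drawings. C9-C7 forms and C8-C6 forms, so the two molecules become one. C3-C5 rises to a double bond. C9-C3 drops to a single bond, C5-C8 drops to a single bond, and C7-C6 drops to a single bond. The product is `CNC(=O)[C@H:6]1[C@@H:8](C)[CH:5]=[CH:3][CH2:9][CH2:7]1`, a cyclohexene in which the methyl group and the amide group stand on neighbouring carbons.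

The drawings leave two questions open. How high is the saddle point above the two starting molecules? And what does each of the other levels make of that height?

Before any energy, the convention: barriers are counted from the separated molecules; unless something else is named they are given in electronic energy, in the gas phase, at B3LYP-D3(BJ)/def2-SVP. The saddle point and the minima on both sides were optimised there, and every other level is a single point on those structures.

For the climb, the geometry's own level yields a barrier in electronic energy above the separated molecules at B3LYP-D3(BJ)/def2-SVP in the gas phase that comes to 10.5 kcal/mol. What the step returns is a -43.5 kcal/mol reaction energy in electronic energy between the separate, relaxed molecules of the two sides at B3LYP-D3(BJ)/def2-SVP in the gas phase.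

Take the other hybrid with a dispersion term next. Here the calculation finds a barrier in electronic energy above the separated molecules at PBE0-D3(BJ)/def2-TZVP//B3LYP-D3(BJ)/def2-SVP in the gas phase that comes to 12.2 kcal/mol. Set against the starting value, in electronic energy in the gas phase, the change from B3LYP-D3(BJ)/def2-SVP to PBE0-D3(BJ)/def2-TZVP//B3LYP-D3(BJ)/def2-SVP raises the barrier, counted from the separated molecules, by 1.6 kcal/mol. For the whole step this level has a -47.0 kcal/mol reaction energy in electronic energy between the separate, relaxed molecules of the two sides at PBE0-D3(BJ)/def2-TZVP//B3LYP-D3(BJ)/def2-SVP in the gas phase.

The remaining level comes out with a barrier in electronic energy above the separated molecules at M06-2X/6-311+G(d,p)//B3LYP-D3(BJ)/def2-SVP in the gas phase that comes to 15.0 kcal/mol. Its value for the whole step is a -44.3 kcal/mol reaction energy in electronic energy between the separate, relaxed molecules of the two sides at M06-2X/6-311+G(d,p)//B3LYP-D3(BJ)/def2-SVP in the gas phase. As for the distance from the geometry's own level, in electronic energy in the gas phase, the change from B3LYP-D3(BJ)/def2-SVP to M06-2X/6-311+G(d,p)//B3LYP-D3(BJ)/def2-SVP raises the barrier, counted from the separated molecules, by 4.5 kcal/mol.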